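`Br/C=[C:7](\[NH+:9]1CCCC1)[O-:2].[OH2:8]`

The bonds to be made are H9-O8 and O2-H8, and the bonds to be broken are H9-N9 and O8-H8, in the reaction `Br/C=[C:7](\[NH+:9]1CCCC1)[O-:2].[OH2:8]>>Br/C=[C:7](\[N:9]1CCCC1)[OH:2].[OH2:8]`. The step drawn here, read from left to right, is a proton transfer step of an addition of a nitrogen nucleophile to a heterocumulene (the proton moves in the zwitterion over one relay molecule). The reactant on the left of the arrow carries a saturated ring of five members. N9 is the nitrogen of that ring and holds H9, and it bears a formal positive charge. C7 stands outside the ring, is bonded to N9 and holds O2, which bears a formal negative charge. The remaining bond at C7 is a double bond to a carbon that carries the bromine. The partner is a water molecule, in which O8 holds H8. On the right of the arrow, N9 has no H9 and no charge, and O2 holds the former H8 and has no charge. O8 holds the former H9, and the relay is a water molecule again. The proton that leaves N9 is therefore a different one from the proton that arrives on O2, and O8 takes one while it gives up the other. The ring and the double bond to the bromine-bearing carbon are drawn alike on both sides.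

The account now turns from the drawing to the calculated path. For the energies, unless the sentence names something else, read every energy as electronic energy at B3LYP-D3(BJ)/ma-def2-SVP (with p functions on hydrogen) in a conductor-like polarizable continuum model of water and every barrier as measured from the complex of the two partners; the geometries were optimised in that medium too. Bond orders are Wiberg bond orders in the IAO basis. The atoms to look at are H9 and H8: 3% into the stretch of the path in which the bonds change, the electronic energy at B3LYP-D3(BJ)/ma-def2-SVP (with p functions on hydrogen) in a conductor-like polarizable continuum model of water stands at 0.9 kcal/mol above the complex of the two partners; H9-O8 is 1.67 Å long (bond order 0.13), O2-H8 is 1.62 Å long (0.16), H9-N9 is 1.05 Å long (0.75), O8-H8 is 1.00 Å long (0.71). Where does the transition state lie? 51% of the stretch of the path in which the bonds change lies before the transition state. Is this transition state early or late? Early or late is judged here by the bond orders: on average the four forming and breaking bonds have come 51% of their way at the transition state (early under 40%, late over 60%), which makes it central; the place on the way, in per cent of the stretch, is a second measure. H9 and H8 are again the atoms to look at: 51% into the stretch of the path in which the bonds change, the electronic energy at B3LYP-D3(BJ)/ma-def2-SVP (with p functions on hydrogen) in a conductor-like polarizable continuum model of water stands at 9.5 kcal/mol above the complex of the two partners; H9-O8 is 1.36 Å long (bond order 0.33), O2-H8 is 1.10 Å long (0.54), H9-N9 is 1.18 Å long (0.55), O8-H8 is 1.36 Å long (0.33). From the point at 51% of that stretch the energy has 9.2 kcal/mol yet to fall to the minimum at the product end of the path. The step carries a reaction energy of 0.3 kcal/mol in electronic energy between the minima at the two ends of the path at B3LYP-D3(BJ)/ma-def2-SVP (with p functions on hydrogen) in a conductor-like polarizable continuum model of water. How high is the barrier of this step? The calculation gives a barrier of 9.5 kcal/mol in electronic energy above the complex of the two partners at B3LYP-D3(BJ)/ma-def2-SVP (with p functions on hydrogen) in a conductor-like polarizable continuum model of water. Beside it stands a barrier of 10.3 kcal/mol in electronic energy above the complex of the two partners at ωB97M-V/def2-TZVP//B3LYP-D3(BJ)/ma-def2-SVP (with p functions on hydrogen) in a conductor-like polarizable continuum model of water.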